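`COCCC[S@H+:2][Si-:3](C)C`

How does H2 get from sulfur to silicon in this adduct, and how high is the climb on the way?

Let us take it slowly and stay at the reactant end for a moment, with the left side of this drawing: `COCCC[S@H+:2][Si-:3](C)C>>COCCC[S:2][SiH:3](C)C`. Look at the atoms one by one. S2 is bonded to a chain of three carbons that ends in a methoxy group, to Si3 and to H2, and it bears a formal positive charge. Si3 is bonded to S2 and to two methyl groups, and it bears a formal negative charge.

Now read the right side. S2 is bonded to the chain and to Si3, and it bears no formal charge. Si3 is bonded to S2, to the two methyl groups and to the former H2, and it bears no formal charge either. The chain, the methoxy group and the two methyl groups are drawn alike on both sides, and S2 and Si3 are bonded on both sides too. The step drawn here, read from left to right, is a shift of a hydrogen from sulfur to silicon in the Lewis adduct of a silylene with a single thiol molecule, the second half of the insertion into the S-H bond, computed in the gas phase. Two bonds on the drawing change: the new bond Si3-H2 forms, and S2-H2 breaks.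

We need two conventions for the walk along the path. What follows is electronic energy at B3LYP-D3(BJ)/def2-SVP in the gas phase, with each barrier counted from the minimum at the reactant end of the path, wherever nothing else is named. Also, by bond order is meant the Wiberg bond order in the IAO basis, by charge the IAO charge. Along the path the bonds change in one stage.

Look at H2 and its two neighbours, S2 and Si3: at 2% of the stretch of the path in which the bonds change, the electronic energy at B3LYP-D3(BJ)/def2-SVP in the gas phase is 5.3 kcal/mol above the minimum at the reactant end of the path, with Si3-H2 at 2.42 Å (bond order 0.05), S2-H2 at 1.36 Å (0.91).

Where does the transition state lie on the way of H2 from S2 to Si3? The transition state is reached at 68% of the stretch of the path in which the bonds change.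

How far have S2-H2 and Si3-H2 come at that saddle point? Judged by how far the bond changes have come at the transition state, 59% on average (under 40% early, over 60% late), the transition state is central; the per cent of the stretch says where it lies on the way, which is another measure.

And how high is the climb you asked about? The calculation gives a barrier that comes to 8.7 kcal/mol in electronic energy above the minimum at the reactant end of the path at B3LYP-D3(BJ)/def2-SVP in the gas phase, and beside it stands a barrier that comes to 13.0 kcal/mol in electronic energy above the minimum at the reactant end of the path at ωB97M-V/def2-TZVP//B3LYP-D3(BJ)/def2-SVP in the gas phase.

Now look once more at H2, this time with Si3 named as its partner and S2 as the atom it is leaving: at 94% of the stretch of the path in which the bonds change, the electronic energy at B3LYP-D3(BJ)/def2-SVP in the gas phase is 3.7 kcal/mol above the minimum at the reactant end of the path, with Si3-H2 at 1.52 Å (bond order 0.82), S2-H2 at 2.00 Å (0.13).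

From the point at 94% of that stretch the energy has 58.1 kcal/mol yet to fall to the minimum at the product end of the path. The step as drawn has a reaction energy that comes to -54.4 kcal/mol in electronic energy between the minima at the two ends of the path at B3LYP-D3(BJ)/def2-SVP in the gas phase.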